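The bonds to be made and broken are read from the reaction as drawn: `Fc1ccc(/[CH:9]=[S+:6]/[O-:4])cc1.CS[CH:1]=[CH2:2]>>CS[C@@H:1]1[C@@H:9](c2ccc(F)cc2)[S:6][O:4][CH2:2]1`. The step drawn here, read from left to right, is a 1,3-dipolar cycloaddition of a sulfine (a thiocarbonyl oxide) to an alkene. This sulfine has two forms, and this step starts from the one with the larger group on carbon across from the oxygen; its barrier and reaction energy count from that form alone. The sulfine `[O-:4]/[S+:6]=[CH:9]/c1ccc(F)cc1` is a chain of three atoms, C9, S6 and O4. C9 carries one hydrogen and a para-fluorophenyl ring, S6 bears the formal positive charge, and O4 bears the formal negative charge. The alkene `[CH2:2]=[CH:1]SC` has two differently substituted carbons: C1 carries one hydrogen and the methylthio group, and C2 is a methylene end. Two bonds form between the partners. C9-C1 joins the carbon end of the sulfine to the substituted alkene carbon, and O4-C2 joins the oxygen end of the sulfine to the methylene end. C9-S6 drops to a single bond, and C1-C2 drops to a single bond. The product `CS[C@H:1]1[CH2:2][O:4][S:6][C@@H:9]1c1ccc(F)cc1` holds a new five-membered ring of C1, C9, S6, O4 and C2, in which sulfur and oxygen are neighbours. S6 and O4 carry no formal charge there, and C9 and C1 are its two stereocentres as drawn. Both barriers count from the separated molecules, at B3LYP-D3(BJ)/def2-SVP, with geometries and harmonic frequencies of that level, as ideal gases at 298.15 K and 1 atm each; in this class two molecules meet at the saddle point. The transition state computed for this step is the exo one. Three terms lead from the electronic barrier to the free energy of activation: zero-point energy, thermal enthalpy, and minus the temperature times the entropy, each as a change. For this step the calculation gives 9.3 kcal/mol in electronic energy and 24.2 kcal/mol in free energy: its correction is +14.9 kcal/mol. Taken alone the entropy term amounts to +14.0 kcal/mol; joining two freely moving molecules into one unit at the saddle point trades translation and rotation for vibration. Among 491 steps of this class the correction runs from +14.0 kcal/mol to +15.8 kcal/mol in four cases of five, with +14.9 kcal/mol as its median; the step told here lies inside that range. Adding 14.9 kcal/mol to the electronic barrier of each of these steps gave the one in free energy to within 0.9 kcal/mol in at least four cases in five: the margin to keep. Checked on this step itself: 24.2 kcal/mol from the rule, 24.2 kcal/mol from the calculation, a distance of 0.0 kcal/mol, inside the margin. The def2-SVP basis is too small for the bonds of oxidised sulfur. This step's electronic barrier is better taken from ωB97M-V/def2-TZVP, which on the same geometries gives 21.2 kcal/mol.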